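Question: which bonds change in the step `C[C:6]1=[C:3](c2ccc(C#N)cc2)[N:2](C)[C:1](=[O:9])[C:5]1=O>>C[C:6](/[C:3](c1ccc(C#N)cc1)=[N:2]/C)=[C:5]=O.[C-:1]#[O+:9]`, and how does its barrier stand at two levels of theory?

The step drawn here, read from left to right, is a loss of carbon monoxide from a pyrrole-2,3-dione to an imidoylketene.

N2-C1 and C1-C5 have to break, and these are the two bonds that hold C1 in the ring. No bond forms between atoms that are apart in the reactant. The other four bonds that change keep their atoms and differ in order. N2-C3 rises to a double bond. C5-C6 rises to a double bond. C6-C3 drops to a single bond. C1-O9 is drawn as a double bond in the reactant and as a triple bond in the small product.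

The reactant, `C[C:6]1=[C:3](c2ccc(C#N)cc2)[N:2](C)[C:1](=[O:9])[C:5]1=O`, is a five-membered ring made of C1, C5, C6, C3 and N2. N2 stands between C1 and C3 and bears a methyl group. C1 is a carbonyl carbon, with O9 as its one atom outside the ring. C5 is a second carbonyl carbon, directly bonded to C1, and its oxygen stays on it through the step. C6 bears a methyl group and is joined by the ring's double bond to C3, and C3 bears the para-cyanophenyl group. The two methyl groups and the para-cyanophenyl group stay on their atoms.

The ring is gone in `C/[N:2]=[C:3](/[C:6](C)=[C:5]=O)c1ccc(C#N)cc1`, an open chain. New in it are the ketene unit, which ends in C5 and its oxygen, and the carbon-nitrogen double bond between N2 and C3. The second product, `[C-:1]#[O+:9]`, holds C1 and O9 alone, with a formal negative charge on C1 and a formal positive charge on O9.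

The geometries come from B3LYP-D3(BJ)/def2-SVP; the barriers, electronic energies in the gas phase, count from the reactant at its lowest located minimum. 47.4 kcal/mol at M06-2X/def2-TZVP, 47.2 kcal/mol at ωB97M-V/def2-TZVP: this step's barrier moves by -0.2 kcal/mol between the two. Among the 176 steps of its class computed alike the median move is +0.1 kcal/mol; between -0.3 kcal/mol and +0.5 kcal/mol lie eight of ten: this step lies inside that span. Between M06-2X/def2-TZVP and ωB97M-V/def2-TZVP the class's median move is small, +0.1 kcal/mol: on a next step of this class computed alike it is the allowance that counts: 0.4 kcal/mol around the barrier at M06-2X/def2-TZVP with the median added, as in eight of ten or more of these steps. For this step the sum is 47.5 kcal/mol and the barrier at ωB97M-V/def2-TZVP 47.2 kcal/mol: 0.3 kcal/mol apart, within the allowance; without the median added the miss is 0.2 kcal/mol; this step is itself among the 176 steps counted.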